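`[CH2:9]=[CH:6][CH2:3][O:1][C:2]1c2c(N(C(=O)OC=C)[C@@H](C=C)[CH:7]=1)cccc2C`

The question is how high the barrier of this step is and how long the bonds C9-C7 and C3-O1 are at the transition state: `[CH2:9]=[CH:6][CH2:3][O:1][C:2]1c2c(N(C(=O)OC=C)[C@@H](C=C)[CH:7]=1)cccc2C>>[CH2:3]=[CH:6][CH2:9][C@@H:7]1[C:2](c2c(cccc2C)N([C@H]1C=C)C(=O)OC=C)=[O:1]`.

The forecaster could see the structures, the bonds that change, the level and the medium, and it could see no number of the calculation. In the reactant, C2 carries O1 and has a double bond to C7, and O1 bears the allyl chain C3, C6, C9. Between reactant and product, C9-C7 forms and C3-O1 breaks. C2-C7 becomes single and O1-C2 rises to a double bond, while C6-C3 rises to a double bond and C9-C6 turns into a single bond. In the product, C2 is a ketone carbon attached to the arene and C7 bears the allyl group. The drawing shows a Claisen rearrangement of an allyl enol ether.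

The forecaster reasoned from the barrier of the unsubstituted allyl vinyl ether. The forecaster reasoned that the aryl group on C2 would stabilise the developing carbonyl and lower the barrier slightly. It expected some further relief around the methyl group on the arene as C2 became a carbonyl centre. It expected the new bond at C7 to be somewhat harder to form. It also expected part of the conjugation between the enol ether and the arene to be lost. The forecaster judged that the barrier would lie a little under that of the unsubstituted ether.

For the transition state, the forecaster reasoned that the reaction should release energy and that the allylic carbon-oxygen bond should be weak. It expected the aryl group on C2 and the harder approach at C7 to give a looser structure. It guessed a well-stretched C3-O1 and a long C9-C7.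

The origin of the geometries and energies is the neural network potential OrbMol v2. The measure is gas-phase electronic energy, from the minimum on the reactant side, except where stated. The calculation returns a 26.5 kcal/mol barrier, and the blind guess of 27.0 kcal/mol for the barrier lies 0.5 kcal/mol over the calculated value. The step as drawn has a reaction energy that comes to -21.5 kcal/mol from start to end of the path. The barrier belongs to one initial conformer.

How far have the bonds come at the saddle point? GFN2-xTB yielded the bond orders, of Wiberg's kind. The two bonds that form and break show a bond order of 0.36 for C9-C7 in the transition state and a bond order of 0.50 for C3-O1. In the part that becomes the ketone, the same structure has a bond order of 1.41 for C2-C7 and a bond order of 1.33 for O1-C2. The allyl chain has a bond order of 1.35 for C6-C3 and a bond order of 1.53 for C9-C6.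

The distances come next. The breaking bond stands with C3-O1 measuring 1.44 Å in the path's first minimum. The optimised geometry of the saddle point has C3-O1 at 1.83 Å at the transition state. The guess of 2.00 Å for C3-O1 is 0.17 Å longer than the calculated value. The new bond appears with C9-C7 of length 1.54 Å at the path's product end. The saddle point itself has C9-C7 measuring 2.16 Å at the transition state. As for this forming bond, the forecast of 2.35 Å for C9-C7 is 0.19 Å longer than the calculated value. The potential imitates ωB97M-V with def2-TZVPD. One shift fitted to DFT on like steps lowered the energy of the saddle point by three tenths of a kcal/mol.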